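Bonds to make and break in this step, `NC[CH:1]([OH:6])[CH2:5]O.[NH:2]=[CH2:7]>>NC[CH:1]=[O:6].O[CH2:5][CH2:7][NH2:2]`: C5-C7 forms, N2-H6 forms, C5-C1 breaks, H6-O6 breaks. By its class are meant the steps of two public data sets, computed anew, that share its pattern of bonds formed, broken and changed in order between the same elements. Left side, two molecules. `NC[CH:1]([OH:6])[CH2:5]O` is a three-carbon chain with C1 in the middle. C1 carries one hydrogen, the hydroxyl group O6-H6, and two carbons: C5 at one end and an unlabelled methylene at the other. C5 is a methylene with a hydroxyl group of its own; that oxygen has no label and is a spectator here. The unlabelled methylene bears a primary amino group, also a spectator. The partner, `[CH2:7]=[NH:2]`, is methanimine: C7 double-bonded to N2, two hydrogens on C7, one on N2, nothing else. Neither molecule has a formal charge, and neither product does. Two bonds stay in place and change order. C1-O6 rises to a double bond. C7-N2 drops to a single bond. Walking round the reacting atoms gives C5, C1, O6, H6, N2, C7 and back to C5: at the saddle point the reacting atoms form a ring of six atoms. Carbon count: three and one on the left, two and two on the right. What is new on the right: `NC[CH:1]=[O:6]` is aminoacetaldehyde, with C1 now an aldehyde carbon bearing O6, its own hydrogen and the aminomethyl arm. `[NH2:2][CH2:7][CH2:5]O` is ethanolamine, a new two-carbon chain with the hydroxyl group on C5 and N2 now a primary amine nitrogen, H6 being its second hydrogen. Barriers from the separated molecules, in electronic energy, in the gas phase, on geometries optimised at B3LYP-D3(BJ)/def2-SVP. +0.9 kcal/mol: by so much this step's barrier moves from M06-2X/def2-TZVP, 59.7 kcal/mol, to ωB97M-V/def2-TZVP, 60.6 kcal/mol. Eight of ten of the 130 steps of its class computed alike show a move between -0.6 kcal/mol and +1.4 kcal/mol, with a median of +0.6 kcal/mol: this step lies inside that span. In eight of ten or more of these steps the class's median, added to the barrier at M06-2X/def2-TZVP, gave the barrier at ωB97M-V/def2-TZVP to within 1.2 kcal/mol: on a next step of the class computed alike allow for that much. For this step the sum is 60.3 kcal/mol and the barrier at ωB97M-V/def2-TZVP 60.6 kcal/mol: 0.3 kcal/mol apart, within the allowance; with nothing added the two barriers lie 0.9 kcal/mol apart; this step is one of the 130 steps counted.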